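What becomes of the atoms in `C=C/[CH:8]=[N+:7](/C)[O-:6].C[C:1]#[C:2]Br>>C=C[C@H:8]1[N:7](C)[O:6][C:1](C)=[C:2]1Br`?

Look at the ring of five atoms in which the bonds change: C8, N7 and O6 come from one molecule, C1 and C2 from the other. The step drawn here, read from left to right, is a 1,3-dipolar cycloaddition of a nitrone to an alkyne.

The nitrone, `C=C/[CH:8]=[N+:7](/C)[O-:6]`, holds its three ring atoms in a row: C8 is double-bonded to N7, and N7 is singly bonded to O6, with a formal positive charge on N7 and a formal negative charge on O6. The alkyne, `C[C:1]#[C:2]Br`, offers C1 and C2, joined by a triple bond. C8 bears a vinyl group and a hydrogen, N7 a methyl group, C1 a methyl group and C2 a bromine atom. On the product side stands one molecule, `C=C[C@H:8]1[N:7](C)[O:6][C:1](C)=[C:2]1Br`, a five-membered ring. Two bonds are new there: C8-C2 joins the carbon with the vinyl group to the carbon with the bromine, and O6-C1 joins the oxygen to the carbon with the methyl group. C8-N7 drops to a single bond, and C2-C1 is now a double bond. The formal charges on N7 and O6 are gone. In the product C8 is a stereocentre, drawn as one configuration.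

Both reaction energies are differences between the separate, relaxed molecules of the two sides, product side less reactant side; in this class two molecules become one; energies, geometries and harmonic frequencies alike come from B3LYP-D3(BJ)/def2-SVP, gas phase. For this step the calculation gives a reaction energy of -47.7 kcal/mol in electronic energy and of -44.6 kcal/mol with zero-point energy: its correction is +3.1 kcal/mol. Every vibration keeps some energy even at absolute zero, its zero-point energy; one molecule made from two has more vibrations than the two had together. Taking every class together, over 22,029 computed steps in which two molecules become one, none larger than 28 non-hydrogen atoms, +4.5 kcal/mol is the median correction, and from +3.4 kcal/mol to +5.6 kcal/mol lie four in five; so a step of no known class is estimated by its electronic reaction energy plus 4.5 kcal/mol, with 1.1 kcal/mol as the margin. That margin comes from the classes counted, most of them cycloadditions, and holds less often outside them. In this class by itself 424 steps are counted: a median correction of +3.9 kcal/mol, with four in five from +3.3 kcal/mol to +4.3 kcal/mol; this step's own correction lies under that range. On a further step of the class the estimate of the reaction energy with zero-point energy is its electronic reaction energy plus 3.9 kcal/mol, give or take 0.6 kcal/mol, as far as that range reaches from the median; both margins are on the correction between the two kinds of energy, neither on the level's own error. Worked on this step, the rule by the count of molecules gives -43.2 kcal/mol; computed: -44.6 kcal/mol; 1.4 kcal/mol apart, outside the count's margin of 1.1 kcal/mol. With the class known, -47.7 kcal/mol plus 3.9 kcal/mol comes to -43.8 kcal/mol, which leaves 0.8 kcal/mol to the computed -44.6 kcal/mol, outside the class's margin of 0.6 kcal/mol; the nearer estimate is the class's.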